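`C/[N+:8]([CH2-:4])=[CH:1]\[C:7](C)=O.C[C:2]#[C:5]Br`

Notes to self on a pair of ring closures. Both start from an ylide with a methyl on N8, a methylene end C4 that carries the formal negative charge, and C1 double-bonded to the positively charged N8. Both meet the same alkyne, `C[C:2]#[C:5]Br`, which has a methyl on C2 and a bromine on C5. The one change sits on C1, a reacting atom: the acetyl member `[CH2-:4]/[N+:8](C)=[CH:1]/[C:7](C)=O` has an acetyl group there, attached through C7, and the cyano member `[CH2-:4]/[N+:8](C)=[CH:1]/C#N` has a cyano group. As drawn, C1-C5 forms, C4-C2 forms, N8-C1 drops to a single bond, and C5-C2 drops to a double bond.

The forecaster pictured the acetyl carbonyl in conjugation with the ylide and drawing charge out of C1. It reasoned that C1 would then be a poorer nucleophile toward C5. It thought that this conjugation would have to be partly broken on the way to the transition state and that this would cost energy. The forecaster argued that the cyano group would stabilise the ylide less and that its distortion would be cheaper. The forecaster expected the cyano member to have the lower barrier and the acetyl member to lie above it by a gap it put a figure on.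

Energies are given in electronic energy at ωB97M-V/def2-TZVP//B3LYP-D3(BJ)/def2-SVP in the gas phase, unless something else is named, and a barrier is counted from the separated molecules. As for the order of the two members, the blind forecast that the cyano member would have the lower barrier holds: the barrier in electronic energy above the separated molecules at ωB97M-V/def2-TZVP//B3LYP-D3(BJ)/def2-SVP in the gas phase for the acetyl member, 6.1 kcal/mol, is higher than that for the cyano member, 4.2 kcal/mol. Now the size of the gap: the blind forecast of 2.0 kcal/mol for the gap by which the cyano member would lie below the other, both barriers taken in electronic energy above the separated molecules at ωB97M-V/def2-TZVP//B3LYP-D3(BJ)/def2-SVP in the gas phase, came out 0.1 kcal/mol too large, which counts as a hit. With the acetyl group on C1 in place of the cyano group, the barrier in electronic energy above the separated molecules at ωB97M-V/def2-TZVP//B3LYP-D3(BJ)/def2-SVP in the gas phase of the acetyl member lies 1.9 kcal/mol above that of the cyano member.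

One convention for the geometry part: by bond order is meant the Wiberg bond order in the IAO basis, by charge the IAO charge, at B3LYP-D3(BJ)/def2-SVP. Start at the atom that carries the group. The bond to look at there is C1-C5. C1-C5 at the transition state of the acetyl member, 2.56 Å, is longer than that bond at the transition state of the cyano member, 2.51 Å. The other forming bond is C4-C2, on the methylene end. C4-C2 at the transition state of the cyano member, 2.46 Å, is longer than that bond at the transition state of the acetyl member, 2.40 Å. Bond against bond inside each member: C4-C2 and C1-C5 are about equally far along at the transition state of the acetyl member, and at the transition state of the cyano member, C4-C2 and C1-C5 are about equally far along. Along the path, the transition state is early in both members. On the four carbons that take part, the two members are about the same in the charge on C1, the charge on C4, the charge on C5 and the charge on C2, all at the transition state. As for where the step ends, the reaction energy in electronic energy between the separate, relaxed molecules of the two sides at ωB97M-V/def2-TZVP//B3LYP-D3(BJ)/def2-SVP in the gas phase for the acetyl member, -79.2 kcal/mol, is higher than that for the cyano member, -82.7 kcal/mol.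

Does the C4-C2 distance at the transition state go along with the barrier in this pair?

In this pair the lower barrier in electronic energy above the separated molecules at ωB97M-V/def2-TZVP//B3LYP-D3(BJ)/def2-SVP in the gas phase goes with the longer C4-C2 distance at the transition state.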